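In `C/C=[CH:1]\[N:2](C)[C:3](N)=[O:6]>>C/C=[CH:1]\[O:6]/[C:3](N)=[N:2]/C`, C1-O6 has to be made and C1-N2 broken. In this step a carbon-oxygen bond forms, a carbon-nitrogen bond breaks, a carbon-nitrogen single bond becomes a double bond and a carbon-oxygen double bond becomes a single bond; the steps of its class, steps that start from one molecule, taken from two public data sets and computed anew, all share this pattern of bonds between the same elements. Membership goes by the changing bonds and by which of them share an atom, not by what else the molecule bears; the largest member has 10 non-hydrogen atoms.

What is the reactant? It is a neutral urea. C3 is its carbonyl carbon: it is double-bonded to O6 and bears an amino group as well as N2. N2 is fully substituted, carrying C3, a methyl group and a propenyl group joined through C1.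

What sits at the other reacting atoms? C1 is an alkene carbon. It bears one hydrogen and N2, and its double bond leads to a carbon that carries a methyl group. O6 is bonded to C3 alone.

Which atoms take part at the saddle point? There the reacting atoms C1, N2, C3 and O6 form a ring of four atoms, and C1 is handed from N2 to O6.

What is the product? It is a neutral isourea with the propenyl group on oxygen. O6 now links C1 and C3, and C3-O6 drops to a single bond. C3-N2 rises to a double bond, and N2 now bears the methyl group and C3 alone.

Electronic energies in the gas phase, barriers from the minimum at the reactant end of the path; both levels on geometries from B3LYP-D3(BJ)/def2-SVP. -0.3 kcal/mol: by so much this step's barrier moves from B3LYP-D3(BJ)/def2-SVP, 63.3 kcal/mol, to ωB97M-V/def2-TZVP, 63.0 kcal/mol. The 122 steps of its class computed alike show -1.3 kcal/mol in the median for that change, eight of ten between -2.6 kcal/mol and +2.0 kcal/mol: this step lies inside that span. The class moves by -1.3 kcal/mol in the median, by less than its allowance; on a single step the median may help or not; what carries over to a next step computed alike is the barrier at B3LYP-D3(BJ)/def2-SVP plus the class's median, with an allowance of 3.3 kcal/mol, as an estimate of the barrier at ωB97M-V/def2-TZVP: in the class itself that held for eight of ten or more of the steps. With nothing added this step's barrier at B3LYP-D3(BJ)/def2-SVP lies 0.3 kcal/mol from the one at ωB97M-V/def2-TZVP; the class's median brings it to 62.0 kcal/mol, which is 1.0 kcal/mol off: within the allowance; for this one step adding the median widens the miss. The 122 steps counted include this step.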